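`CC[n:6]1[n:9][c:5](-c2ccc(F)cc2)[o:7][c:3]1=O`

An ethyl group on N6, a para-fluorophenyl group on C5 and an exocyclic carbonyl oxygen on C3: these are the groups at the reacting atoms in `CC[n:6]1[n:9][c:5](-c2ccc(F)cc2)[o:7][c:3]1=O>>CC[N-:6][N+:9]#[C:5]c1ccc(F)cc1.O=[C:3]=[O:7]`. The step drawn here, read from left to right, is a loss of carbon dioxide from a 1,3,4-oxadiazol-2(3H)-one to a nitrile imine.

The left side is one molecule, `CC[n:6]1[n:9][c:5](-c2ccc(F)cc2)[o:7][c:3]1=O`, and it is a five-membered ring of two nitrogens, two carbons and one oxygen. Going round it from the ethyl-bearing nitrogen gives N6, N9, C5, O7, C3 and back to N6. N9 carries no substituent, and O7 stands between the two ring carbons.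

The right side has two molecules. One is `CC[N-:6][N+:9]#[C:5]c1ccc(F)cc1`, an open chain in which the three atoms N6, N9 and C5 remain joined. The drawing gives N6 a formal negative charge and N9 a formal positive charge, and the molecule is neutral overall. The other is `O=[C:3]=[O:7]`, with C3 at its centre and O7 and the former carbonyl oxygen as its two oxygens.

Two bonds break, C5-O7 and N6-C3, and these are the two cuts that open the ring into those fragments. No pair of atoms is newly bonded on the product side. The changes among bonds that already exist are drawn as follows: C3-O7 rises to a double bond, and C5-N9 is a triple bond in the nitrile imine.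

Reaction energies are differences between the separate, relaxed molecules of the two sides; only the level of the energy changes: the geometries are those of B3LYP-D3(BJ)/def2-SVP; all energies are electronic energies in the gas phase. This step's reaction energy is 49.9 kcal/mol at B3LYP-D3(BJ)/def2-SVP and 42.0 kcal/mol at B3LYP-D3(BJ)/def2-TZVP: a shift of -7.9 kcal/mol. For this class (111 counted steps), the shift has its median at -7.5 kcal/mol; -7.9 kcal/mol to -6.9 kcal/mol holds eight of ten; this step, one of those counted, lies at the lower end of that span. With a further step of this class in hand, the estimate of the reaction energy at B3LYP-D3(BJ)/def2-TZVP is the value at B3LYP-D3(BJ)/def2-SVP less 7.5 kcal/mol, with a margin of 0.6 kcal/mol, that span's farthest reach from its median; that margin is on the change of level alone. This step by the rule: 49.9 kcal/mol less 7.5 kcal/mol comes to 42.4 kcal/mol; the calculation at B3LYP-D3(BJ)/def2-TZVP has 42.0 kcal/mol, 0.4 kcal/mol away, inside the margin.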